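The forecaster could see the drawn structures, the list of changing bonds, the level of theory and the medium, and nothing that the calculation produced. The reactant `[H]/N=[CH:8]/[C:4](C)=[C:1](O)O` is an open chain. In it C8 carries the imine nitrogen and H8, C4 carries a methyl group, and C1 carries two hydroxyl groups. The product `[H]/N=[C:8]1\[CH:4](C)[C:1]1(O)O` is a three-membered carbon ring made of C1, C4 and C8, and the imine nitrogen stands outside that ring on C8. Between the two drawings C1-C8 forms, C4-H8 forms and C8-H8 breaks. The reacting atoms C1, C4, C8 and H8 make up a ring of four atoms at the saddle point.

The forecaster reasoned that ring closure coupled to a hydrogen shift would be a disfavoured motion for a closed-shell molecule. It reasoned that the conjugation of the imine with the alkene would be given up and that H8 would have to bridge C8 and C4. The forecaster thought that the hydroxyl groups on C1 and the imine carbon C8 would lend the new carbon-carbon contact some polar help. It thought that the methyl group on C4 would offer slight stabilisation and that the nitrogen would not assist the departing hydrogen. On the barrier the forecaster concluded that it should be very high. The forecaster expected the product to lie above the reactant, so that the ring would be largely closed and the C8-H8 bond stretched at the saddle point. The position of the transition state was expected to be central.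

The geometry comes before the energies. At the saddle point the calculation gives C4-H8 at 1.63 Å and C1-C8 at 1.60 Å and C8-H8 at 1.20 Å at the transition state. For what follows on bond orders, the charges are IAO charges and the bond orders are of Wiberg's kind, in the IAO basis, at B3LYP-D3(BJ)/def2-SVP on the data set's geometries. The new ring bond shows a bond order of 0.73 for C1-C8 at the transition state, and the bond to the departing hydrogen shows a bond order of 0.57 for C8-H8. The hydrogen's new bond shows a bond order of 0.26 for C4-H8, and the former double bond shows a bond order of 1.03 for C1-C4. On how far each has changed: C1-C8 stands at 79% of its change in bond order, and C8-H8 stands at 39% of its change in bond order. For the third bond, C4-H8 stands at 28% of its change in bond order. Over the set, on average the three forming and breaking bonds stand at 49% of their change in bond order. The charges that the calculation gives are 0.41 e on C1 and 0.24 e on H8.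

The next question is how high the saddle point stands. On the convention: unless something else is named, an energy here is an electronic energy at B3LYP-D3/TZVP in the gas phase, and a barrier is counted from the reactant as the data set optimised it on its own. The saddle point and the energies, at B3LYP-D3/TZVP, come from the RGD1 data set, which assigned the saddle point to this reaction with a trained classifier and reports no path followed from it at a DFT level; ours, on the data set's geometries, are the bond orders and charges, at B3LYP-D3(BJ)/def2-SVP. The calculation gives a barrier in electronic energy at B3LYP-D3/TZVP in the gas phase (above the reactant as the data set optimised it on its own) that comes to 105.2 kcal/mol. For the two sides it gives a reaction energy in electronic energy at B3LYP-D3/TZVP in the gas phase (between the molecules of the two sides, each as the data set optimised it on its own) that comes to 30.4 kcal/mol. For the reverse reaction it gives a reverse barrier in electronic energy at B3LYP-D3/TZVP in the gas phase (above the product as the data set optimised it on its own) that comes to 74.9 kcal/mol.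

The verdicts go item by item. On the barrier: the blind forecast of 72.0 kcal/mol for the barrier in electronic energy at B3LYP-D3/TZVP in the gas phase (above the reactant as the data set optimised it on its own) was 33.2 kcal/mol too low. On the ring-closing bond: the blind forecast of 2.00 Å for C1-C8 at the transition state was 0.40 Å too long. On the bond to the migrating hydrogen: the forecast of 1.40 Å for C8-H8 was 0.20 Å too long. On the position of the saddle point: the blind forecast that the transition state would be central holds: the saddle point is central.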